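Let's start at the board with what the forecaster could see: the drawn structures, the list of bonds that change, the level and the medium. What it could not see was any number from the calculation. We put the same step up and read it the same way: `C[CH2:3][CH:2](O)[N:4](O)[CH:6]=O>>O/[N:4]=[CH:2]/O.C[CH2:3][CH:6]=O`.

On the left, C2 carries a hydroxyl group, the ethyl group through C3, and N4. N4 carries a second hydroxyl group and the formyl carbon C6. On the right we have two molecules, `O/[CH:2]=[N:4]/O` and the aldehyde `C[CH2:3][CH:6]=O`. C2 and N4 stay together in the first, with a hydroxyl group on each, and C6 now holds the ethyl group in the second. So C3-C6 forms, C2-C3 breaks, N4-C6 breaks, and C2-N4 rises to a double bond. The reacting atoms C2, C3, N4 and C6 make a ring of four atoms at the transition state.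

Now we follow the forecaster's reasoning. The forecaster pictured C3 crossing that short ring with its electron pair to reach C6. The forecaster judged such a ring a geometrically poor arrangement. It reasoned that the groups present would offer little help, and that a plain primary ethyl group would bring no stabilization of its own. The forecaster inferred its figure for the barrier from those thoughts. The forecaster expected C2-C3 to be stretched at the transition state and N4-C6 to be extended less, since the arriving ethyl group would drive that cleavage. The forecaster concluded that the transition state would sit centrally along the path, given bonds about as much made as broken and energetics near balance.

Let's turn to the calculation, and we begin by fixing our terms. Unless something else is named, an energy here is an electronic energy at ωB97M-V/def2-TZVP on geometries from B3LYP-D3(BJ)/def2-SVP in the gas phase, and a barrier is counted from the minimum at the reactant end of the path. For this shift across the ring, the calculation finds an 86.2 kcal/mol barrier in electronic energy above the minimum at the reactant end of the path at ωB97M-V/def2-TZVP//B3LYP-D3(BJ)/def2-SVP in the gas phase. The blind forecast of 52.0 kcal/mol for the barrier in electronic energy above the minimum at the reactant end of the path at ωB97M-V/def2-TZVP//B3LYP-D3(BJ)/def2-SVP in the gas phase was 34.2 kcal/mol too low.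

Next we take the geometry, one bond at a time, beginning with the link between the ethyl group and C2. The optimised structures have C2-C3 at 1.53 Å at the reactant end of the path, and then C2-C3 at 2.25 Å at the transition state. The forecast of 2.15 Å for C2-C3 was 0.10 Å too short, which counts as a hit.

We move along the ring to the link between nitrogen and the formyl carbon. Here the path starts from N4-C6 at 1.36 Å at the reactant end of the path and arrives at N4-C6 at 1.60 Å at the transition state. The forecast of 1.85 Å for N4-C6 was 0.25 Å too long.

That leaves the contact between the ethyl group and the formyl carbon. On the board we write C3-C6 at 1.98 Å, and beside it C3-C6 at 1.50 Å at the product end of the path. C3-C6 at the transition state, 1.98 Å, is shorter than C2-C3, 2.25 Å.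

Lengths are one language, and we want a second for the bonds and the atoms. Charges are IAO charges and bond orders are Wiberg bond orders in the IAO basis, at B3LYP-D3(BJ)/def2-SVP. Across the ring, the saddle point carries a C3-C6 bond order of 0.50 at the transition state, a C2-C3 bond order of 0.27 and an N4-C6 bond order of 0.72. The link between C2 and N4 stands at a C2-N4 bond order of 1.15. Put side by side, the bond order of N4-C6 at the transition state, 0.72, is larger than that of C2-C3, 0.27.

We also write each atom's charge beside its own starting value. The carbon C3 begins as C3 with a charge of -0.24 e at the reactant end of the path and appears as C3 with a charge of -0.36 e at the transition state. For its old partner we note C2 with a charge of 0.20 e at the reactant end of the path and C2 with a charge of 0.32 e at the transition state. On the nitrogen we have N4 with a charge of -0.02 e at the reactant end of the path and N4 with a charge of -0.15 e at the transition state. The formyl carbon closes the ring with C6 with a charge of 0.26 e at the reactant end of the path and C6 with a charge of 0.25 e at the transition state.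

Finally we ask how far each bond has travelled. C2-C3 has covered 72% of the way to its product bond order. Meanwhile, N4-C6 has covered 43% of the way to its product bond order, and at the transition state, N4-C6 is less advanced than C2-C3. For the bond under construction, C3-C6 has covered 48% of the way to its product bond order at the transition state. The three forming and breaking bonds have made 55% of their change in bond order on average, and the structure has a synchronicity of 0.84 at the transition state. On the place of the saddle point along the path, the blind forecast that the transition state would be central holds: the transition state is central.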